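Let us put the step on the board: `O=c1o[cH:1][cH:9][cH:4][c:8]1C(F)(F)F.CO[C:7]#[CH:5]>>CO[C:7]1=[CH:5][C@H:1]2OC(=O)[C@:8]1(C(F)(F)F)[CH:4]=[CH:9]2`. On the ring, C8 carries the trifluoromethyl group and stands next to the ring carbonyl carbon, while C1 is bonded to the ring oxygen. On the alkyne, C7 carries the methoxy group and C5 carries a hydrogen. Two bonds form, C8-C7 and C1-C5. As drawn, from left to right, this step is a Diels-Alder reaction of a 2-pyrone with an alkyne.

The forecaster pictured the ring as an electron-poor diene. The forecaster argued that the methoxy group should make C5 a nucleophilic end. The forecaster reasoned that this match should lower the barrier. Bending the linear alkyne and giving up the delocalization of the ring should still cost something. For the overall energy, the forecaster reasoned that two new sigma bonds should outweigh the two pi bonds they replace. It reasoned that the lost delocalization and the bridged ring would eat part of that gain. The forecaster concluded that the step should be clearly downhill.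

Now we ask how high the climb is. The level is ωB97M-V/def2-TZVP//B3LYP-D3(BJ)/def2-SVP in the gas phase and the energies are given in electronic energy, unless something else is named; a barrier is counted from the separated molecules. For this saddle point we write down a 20.7 kcal/mol barrier in electronic energy above the separated molecules at ωB97M-V/def2-TZVP//B3LYP-D3(BJ)/def2-SVP in the gas phase. The blind forecast of 21.0 kcal/mol for the barrier in electronic energy above the separated molecules at ωB97M-V/def2-TZVP//B3LYP-D3(BJ)/def2-SVP in the gas phase was 0.3 kcal/mol too high, which counts as a hit.

Let us change the kind of energy, one term at a time. Zero-point energy is the vibrational energy a molecule retains even in its lowest vibrational state. With that term included, we have a 21.4 kcal/mol barrier in electronic energy with zero-point energy above the separated molecules at ωB97M-V/def2-TZVP//B3LYP-D3(BJ)/def2-SVP in the gas phase. Next on the board comes a 20.9 kcal/mol barrier in enthalpy above the separated molecules at ωB97M-V/def2-TZVP//B3LYP-D3(BJ)/def2-SVP in the gas phase. Moving to free energy, we reach a 34.5 kcal/mol barrier in free energy (harmonic, 1 atm) above the separated molecules at ωB97M-V/def2-TZVP//B3LYP-D3(BJ)/def2-SVP in the gas phase. Treating the low modes differently, the calculation gives a 34.8 kcal/mol barrier in free energy (low modes after Grimme, 1 atm) above the separated molecules at ωB97M-V/def2-TZVP//B3LYP-D3(BJ)/def2-SVP in the gas phase. Changing the standard state brings us to a 32.6 kcal/mol barrier in free energy (harmonic, 1 M) above the separated molecules at ωB97M-V/def2-TZVP//B3LYP-D3(BJ)/def2-SVP in the gas phase. The same change with the Grimme treatment gives a 32.9 kcal/mol barrier in free energy (low modes after Grimme, 1 M) above the separated molecules at ωB97M-V/def2-TZVP//B3LYP-D3(BJ)/def2-SVP in the gas phase.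

Now we keep the structures and change the method. With the saddle point and the minima on both sides kept as optimised at B3LYP-D3(BJ)/def2-SVP, the barrier in electronic energy above the separated molecules in the gas phase comes to 14.2 kcal/mol at B3LYP-D3(BJ)/def2-SVP, 12.6 kcal/mol at B3LYP-D3(BJ)/6-31G(d), 18.8 kcal/mol at M06-2X/6-311+G(d,p) and 20.7 kcal/mol at ωB97M-V/def2-TZVP. Taking the smaller basis first, going from B3LYP-D3(BJ)/def2-SVP to B3LYP-D3(BJ)/6-31G(d)//B3LYP-D3(BJ)/def2-SVP, in electronic energy in the gas phase, lowers the barrier, counted from the separated molecules, by 1.6 kcal/mol. Turning to the other functional, going from B3LYP-D3(BJ)/def2-SVP to M06-2X/6-311+G(d,p)//B3LYP-D3(BJ)/def2-SVP, in electronic energy in the gas phase, raises the barrier, counted from the separated molecules, by 4.6 kcal/mol.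

Where does the step lead? The product side stands at a -48.6 kcal/mol reaction energy in electronic energy between the separate, relaxed molecules of the two sides at ωB97M-V/def2-TZVP//B3LYP-D3(BJ)/def2-SVP in the gas phase. The blind forecast of -29.0 kcal/mol for the reaction energy in electronic energy between the separate, relaxed molecules of the two sides at ωB97M-V/def2-TZVP//B3LYP-D3(BJ)/def2-SVP in the gas phase was 19.6 kcal/mol too high. We also note a -42.4 kcal/mol reaction energy in electronic energy between the minima at the two ends of the path at ωB97M-V/def2-TZVP//B3LYP-D3(BJ)/def2-SVP in the gas phase. We close on a -37.6 kcal/mol reaction energy in electronic energy between the minima at the two ends of the path at B3LYP-D3(BJ)/def2-SVP in the gas phase.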